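Which bonds have to be made and which broken in `C/[CH:3]=[CH:6]/[CH-:5][N+:4]#[C:7]C1CCCC1>>C[C@@H:3]1[CH:6]=[CH:5][N:4]=[C:7]1C1CCCC1`? One bond has to be made, C7-C3, and the drawing shows none broken outright. C3 carries the methyl group and C7 carries the cyclopentyl ring. The drawing also asks for changes in bonds that survive. C6-C3 drops to a single bond, C5-C6 rises to a double bond, and C7-N4 goes from triple to double. The formal charges on C5 and N4 of the reactant are gone in the product, which holds a five-membered ring with one nitrogen.

As drawn, from left to right, this step is a 1,5-electrocyclisation of a C-vinyl nitrile ylide.

A sceptic wants to know several things about this step. How high is the saddle point? From which starting point is that height counted? Does the number survive a change of method on the same geometries, and a change of medium?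

Any number needs a convention, and it is this: unless the sentence names something else, read every energy as electronic energy at ωB97M-V/def2-TZVP on geometries from B3LYP-D3(BJ)/def2-SVP in the gas phase and every barrier as measured from the reactant at its lowest located minimum. The reactant is one molecule, and the climb from its lowest minimum comes out as a barrier of 9.8 kcal/mol above the reactant at its lowest located minimum, in electronic energy at ωB97M-V/def2-TZVP//B3LYP-D3(BJ)/def2-SVP in the gas phase.

The path also has a minimum of its own at the reactant end. What does a count from that point give? The calculation has a barrier of 9.7 kcal/mol above the minimum at the reactant end of the path, in electronic energy at ωB97M-V/def2-TZVP//B3LYP-D3(BJ)/def2-SVP in the gas phase.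

Now keep the structures and change the method. With the saddle point and the minima on both sides kept as optimised at B3LYP-D3(BJ)/def2-SVP, the barrier in electronic energy above the reactant at its lowest located minimum in the gas phase comes to 13.4 kcal/mol at B3LYP-D3(BJ)/def2-SVP, 12.7 kcal/mol at B3LYP-D3(BJ)/def2-TZVP, 11.3 kcal/mol at PBE0-D3(BJ)/def2-TZVP and 9.8 kcal/mol at ωB97M-V/def2-TZVP.

Each shift has to be read against the method of the geometries. In electronic energy in the gas phase, the change from B3LYP-D3(BJ)/def2-SVP to B3LYP-D3(BJ)/def2-TZVP//B3LYP-D3(BJ)/def2-SVP moves the barrier, counted from the reactant at its lowest located minimum, by 0.7 kcal/mol: the two values count as about the same. Next comes the change of functional and basis set: in electronic energy in the gas phase, the change from B3LYP-D3(BJ)/def2-SVP to PBE0-D3(BJ)/def2-TZVP//B3LYP-D3(BJ)/def2-SVP lowers the barrier, counted from the reactant at its lowest located minimum, by 2.1 kcal/mol.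

What does a surrounding continuum do to the count? For acetonitrile, at B3LYP-D3(BJ)/def2-SVP, in electronic energy, a conductor-like polarizable continuum model of acetonitrile in place of the gas phase moves the barrier, counted from the reactant at its lowest located minimum, by 0.6 kcal/mol: the two values count as about the same. With the second model, at B3LYP-D3(BJ)/def2-SVP, in electronic energy, the SMD (solvation model based on density) continuum model of acetonitrile in place of the gas phase moves the barrier, counted from the reactant at its lowest located minimum, by 0.3 kcal/mol: the two values count as about the same.

The same question goes to toluene. With the first model, at B3LYP-D3(BJ)/def2-SVP, in electronic energy, a conductor-like polarizable continuum model of toluene in place of the gas phase moves the barrier, counted from the reactant at its lowest located minimum, by 0.3 kcal/mol: the two values count as about the same. With the second, at B3LYP-D3(BJ)/def2-SVP, in electronic energy, the SMD (solvation model based on density) continuum model of toluene in place of the gas phase moves the barrier, counted from the reactant at its lowest located minimum, by 0.5 kcal/mol: the two values count as about the same.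

One question remains: where does the step lead once C7-C3 has closed the ring?

The step ends at a reaction energy of -45.7 kcal/mol between the minima at the two ends of the path, in electronic energy at ωB97M-V/def2-TZVP//B3LYP-D3(BJ)/def2-SVP in the gas phase.

The geometry's own method gives a reaction energy of -35.7 kcal/mol between the minima at the two ends of the path, in electronic energy at B3LYP-D3(BJ)/def2-SVP in the gas phase.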